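In the alkyne `CN(C)C(=O)C[C:9]#[CH:2]` the triple bond joins C9 and C2. C2 bears a hydrogen, while C9 bears a methylene group. That methylene group separates the triple bond from the carbonyl carbon of the dimethylamide group. The two ends of the triple bond are unlike: one holds a hydrogen and the other holds the side chain. In diazomethane, `[CH2:5]=[N+:6]=[N-:7]`, a chain of three atoms runs from the methylene end C5 through the central nitrogen N6 to the terminal nitrogen N7. As drawn, N6 carries the formal positive charge and N7 the formal negative charge. Either end of this chain can meet either end of the triple bond, and two pairings exist.

On the path called substituted carbon at carbon, C5-C9 forms and N7-C2 forms, and the product is `CN(C)C(=O)C[C:9]1=[CH:2][N:7]=[N:6][CH2:5]1`. On the path called substituted carbon at nitrogen, C5-C2 forms and N7-C9 forms, and the product is `CN(C)C(=O)C[C:9]1=[CH:2][CH2:5][N:6]=[N:7]1`. Each product holds a ring of five atoms. In the ring of the carbon path, the side chain stands on C9, which is bonded to C5 and doubly bonded to C2, and C2 is bonded to N7. In the ring of the nitrogen path, the side chain again stands on C9, which is now bonded to N7, and C2 is bonded to C5. On both paths C5-N6 drops to a single bond and C9-C2 drops to a double bond.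

The forecaster reasoned that C5 would be the nucleophilic end of diazomethane and that its new bond would be the deciding one. The forecaster judged that the side chain would act as a weakly withdrawing group and that C2 would carry the larger coefficient of the accepting orbital. The forecaster thought that C2 would also be the open end of the triple bond and that the small atom N7 would tolerate the substituted carbon C9. The forecaster expected that the substituted carbon at nitrogen path would have the lower barrier. It reasoned that a weakly polarizing group one atom away from the triple bond would keep the gap between the two barriers limited.

Here the level is ωB97M-V/def2-TZVP//B3LYP-D3(BJ)/def2-SVP in the gas phase, energies are told in electronic energy and a barrier is measured from the separated molecules, save where something else is named. The blind forecast that the substituted carbon at nitrogen path would have the lower barrier does not hold: the barrier in electronic energy above the separated molecules at ωB97M-V/def2-TZVP//B3LYP-D3(BJ)/def2-SVP in the gas phase on the substituted carbon at carbon path, 15.2 kcal/mol, is lower than that on the substituted carbon at nitrogen path, 16.3 kcal/mol. The blind forecast of 1.8 kcal/mol for the gap by which the substituted carbon at nitrogen path would lie below the other, both barriers taken in electronic energy above the separated molecules at ωB97M-V/def2-TZVP//B3LYP-D3(BJ)/def2-SVP in the gas phase, came out 2.9 kcal/mol too large. Stated as a gap, the barrier in electronic energy above the separated molecules at ωB97M-V/def2-TZVP//B3LYP-D3(BJ)/def2-SVP in the gas phase of the substituted carbon at nitrogen path lies 1.1 kcal/mol above that of the substituted carbon at carbon path. The substituted carbon at carbon path is favoured over the substituted carbon at nitrogen path, of the paths computed.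

What do the two saddle points look like? At the transition state of each path the reacting atoms form a ring of five atoms: C5, N6, N7 and the two carbons of the triple bond. By bond order is meant the Wiberg bond order in the IAO basis, by charge the IAO charge, at B3LYP-D3(BJ)/def2-SVP. The transition state is early in both paths. The distances between the reacting ends come to 2.22 Å for C5-C9 and 2.34 Å for N7-C2 at the transition state of the substituted carbon at carbon path. On the other path the two new bonds stand at 2.23 Å for C5-C2 and 2.38 Å for N7-C9 at the transition state of the substituted carbon at nitrogen path.

The carbons of the triple bond can be compared next, with C2 with a charge of -0.27 e at the transition state of the substituted carbon at carbon path and C9 with a charge of -0.06 e. The other path shows C2 with a charge of -0.25 e at the transition state of the substituted carbon at nitrogen path and C9 with a charge of -0.07 e. For the two ends of the diazomethane unit, the two paths are about the same in the charge on C5 and the charge on N7, all at the transition state.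

Two further comparisons remain. For the two rings themselves, the reaction energy in electronic energy between the separate, relaxed molecules of the two sides at ωB97M-V/def2-TZVP//B3LYP-D3(BJ)/def2-SVP in the gas phase on the substituted carbon at nitrogen path, -58.6 kcal/mol, is lower than that on the substituted carbon at carbon path, -57.0 kcal/mol. With the energies taken from the geometry optimisation itself, the barrier in electronic energy above the separated molecules at B3LYP-D3(BJ)/def2-SVP in the gas phase on the substituted carbon at carbon path, 11.4 kcal/mol, is lower than that on the substituted carbon at nitrogen path, 13.0 kcal/mol.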